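Take nothing on trust, and begin with what the drawing demands. Two bonds must form in the reaction `N#CC[N:1]=[N+:9]=[N-:5].COC(=O)[CH:4]=[C:6](C)C>>COC(=O)[C@@H:4]1[N:1](CC#N)[N:9]=[N:5][C:6]1(C)C`: N1-C4 and N5-C6. N1-N9 drops to a single bond, and C4-C6 drops to a single bond. The step drawn here, read from left to right, is a 1,3-dipolar cycloaddition of an azide to an alkene.

Count the connections on both sides: no pair of atoms joined on the left comes apart on the right. Now read the left side atom by atom. The azide chain runs N1, N9, N5, with the formal positive charge on N9 and the formal negative charge on N5. N1 carries a methylene group, and that methylene carries the cyano group. In the alkene, C4 bears one hydrogen and the ester group, and C6 bears two methyl groups. On the right, N1 is bonded to C4 and N5 is bonded to C6, so a ring closes. N9 stays bonded to both N1 and N5. The product `COC(=O)[C@@H]1N(CC#N)N=NC1(C)C` has a ring of five atoms.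

Distances and energies lie beyond the drawing, so two conventions come next. What follows is electronic energy at B3LYP-D3(BJ)/def2-SVP in the gas phase wherever nothing else is named, with each barrier counted from the complex of the two partners. Charges are IAO charges and bond orders are Wiberg bond orders in the IAO basis.

How far apart do N1 and C4 stand, and N5 and C6? 1% into the stretch of the path in which the bonds change, the electronic energy at B3LYP-D3(BJ)/def2-SVP in the gas phase stands at 10.9 kcal/mol above the complex of the two partners; N1-C4 is 2.55 Å long (bond order 0.05), N5-C6 is 2.55 Å long (0.06).

N1 and C4, N5 and C6: these stay the pairs to test. Where does the transition state lie? The transition state lies at 44% of the stretch of the path in which the bonds change. Does that count as early or late? Judged by how far the bond changes have come, the transition state is early. The path has a single stage. How high is that summit? The calculation gives a barrier of 21.6 kcal/mol in electronic energy above the complex of the two partners at B3LYP-D3(BJ)/def2-SVP in the gas phase. Beside it stands a barrier of 25.8 kcal/mol in electronic energy above the complex of the two partners at ωB97M-V/def2-TZVP//B3LYP-D3(BJ)/def2-SVP in the gas phase.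

Test N1-C4 and N5-C6 once more: what lengths and bond orders do they show at the next point? 50% into the stretch of the path in which the bonds change, the electronic energy at B3LYP-D3(BJ)/def2-SVP in the gas phase stands at 21.2 kcal/mol above the complex of the two partners; N1-C4 is 2.09 Å long (bond order 0.40), N5-C6 is 2.00 Å long (0.48). At 50% of that stretch the path is not yet at its end: the energy there lies 39.4 kcal/mol above the minimum at the product end of the path. For the step as drawn, the calculation gives a reaction energy in electronic energy between the minima at the two ends of the path at B3LYP-D3(BJ)/def2-SVP in the gas phase that comes to -18.2 kcal/mol.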